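`C=[CH:2][O:5]/[C:3](N)=[CH:6]/C`

I start with the ring. Four atoms carry this change: C2, O5, C3 and C6. They close a ring of four at the transition state.

I write the reactant down: `C=[CH:2][O:5]/[C:3](N)=[CH:6]/C`. O5 sits between two carbons. On one side is C2, the inner carbon of a vinyl group. On the other side is C3, which bears the amino group and is doubly bonded to C6. C6 carries a methyl group.

Now the product: `C=[CH:2][CH:6](C)[C:3](N)=[O:5]`. C2 is bonded to C6. O5 is bonded to C3 alone, as a carbonyl oxygen. The vinyl group has moved from oxygen to carbon.

I list the bonds. C2-C6 forms. C2-O5 breaks. C3-O5 rises to a double bond. C3-C6 drops to a single bond. That is the whole ledger. The amino group, the methyl group and the outer methylene end of the vinyl group keep their neighbours.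

What is open? Where on the path does the transition state lie? How high is it? Does the path run through in one go, or does it pause? And where does each of C2-C6 and C2-O5 stand at the points I look at?

I fix my terms before any figure. On the bonds, the bond orders are of Wiberg's kind, in the IAO basis and the charges are IAO charges. On the energies, the level is B3LYP-D3(BJ)/def2-SVP in the gas phase and the energies are given in electronic energy, unless something else is named; a barrier is counted from the minimum at the reactant end of the path.

I settle the shape of the path, and the calculation finds that the path runs in one stage. Good: one saddle point to locate.

Where is it? The computed path says that the transition state lies at 47% of the stretch of the path in which the bonds change. As a verdict on that position, judged by how far the bond changes have come, the transition state is central.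

Now I walk. I want a point close to the top, with C2 held between O5 and C6. I watch the two distances from C2 and their bond orders: at 51% of the stretch of the path in which the bonds change the electronic energy at B3LYP-D3(BJ)/def2-SVP in the gas phase is 52.2 kcal/mol above the minimum at the reactant end of the path, with C2-C6 at 1.99 Å (bond order 0.58), C2-O5 at 1.73 Å (0.50).

I also want each bond's own midpoint. For the new bond, C2-C6 reaches half of its change at 47% of the stretch of the path in which the bonds change. For the bond to oxygen, C2-O5 reaches half of its change at 50% of that stretch.

Now the height. The climb to the saddle point comes out as a barrier in electronic energy above the minimum at the reactant end of the path at B3LYP-D3(BJ)/def2-SVP in the gas phase that comes to 52.9 kcal/mol. A second energy on the same geometry gives a barrier in electronic energy above the minimum at the reactant end of the path at ωB97M-V/def2-TZVP//B3LYP-D3(BJ)/def2-SVP in the gas phase that comes to 53.3 kcal/mol.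

I move on to the product end. What is left to look at is how C2 stands to its old partner O5 and its new partner C6, and what energy the molecule still holds: at 95% of the stretch of the path in which the bonds change the electronic energy at B3LYP-D3(BJ)/def2-SVP in the gas phase is 7.0 kcal/mol above the minimum at the reactant end of the path, with C2-C6 at 1.68 Å (bond order 0.95), C2-O5 at 2.12 Å (0.07).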